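`C/[CH:4]=[N+:3](/C)[O-:5].O=C/[CH:7]=[CH:6]/C(F)(F)F>>C[C@@H:4]1[N:3](C)[O:5][C@H:7](C=O)[C@H:6]1C(F)(F)F`

`C=C/[CH:4]=[N+:3](/C)[O-:5].O=C/[CH:7]=[CH:6]/C(F)(F)F>>C=C[C@@H:4]1[N:3](C)[O:5][C@H:7](C=O)[C@H:6]1C(F)(F)F`

The two reactions shown share their class: either one, taken from left to right as drawn, is a 1,3-dipolar cycloaddition of a nitrone to an alkene.

One group separates the two reactions: the methyl member has a methyl group on C4, and the vinyl member has a vinyl group on that same atom. On the left-hand side of each reaction stand two separate molecules. One is the nitrone, an open chain in which C4 is double-bonded to N3 and N3 is single-bonded to O5, with a formal positive charge on N3 and a formal negative charge on O5. The other is the alkene shared by both members, with C6 double-bonded to C7, a trifluoromethyl group on C6 and a formyl group on C7. On the right-hand side of each reaction stands one molecule, a neutral five-membered ring made of N3, C4, C6, C7 and O5. Two bonds are new on that side: C4-C6 forms and O5-C7 forms. C4-N3 drops to a single bond, and C6-C7 drops to a single bond. The formal charges on N3 and O5 are gone. The changed group stands directly on C4 on both sides, an atom whose bonds change: on the left-hand side it is attached to a carbon double-bonded to N3, and on the right-hand side to a ring carbon bonded to C6 and N3.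

One definition serves both members: right-hand side less left-hand side, taken between the separate, relaxed molecules of the two sides; the four numbers rest on the structures optimised at B3LYP-D3(BJ)/def2-SVP, on which the harmonic frequencies are computed at the same level; lower means more negative or less positive, and a lower member is named only where the two differ by more than 1.0 kcal/mol; the reaction energies compared come from the single level B3LYP-D3(BJ)/def2-SVP, for the gas phase; in the free energies the temperature is 298.15 K and each molecule is an ideal gas at 1 atm; two molecules end as one in both reactions: translation and rotation are given up for vibration, a loss of entropy that the free energy counts and the electronic energy does not.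

For the reaction energy in electronic energy the calculation returns -32.6 kcal/mol for the methyl member and -26.8 kcal/mol for the vinyl member; the methyl member's reaction energy is the lower of the two, by 5.8 kcal/mol.

In free energy the methyl member shows a reaction energy of -14.4 kcal/mol, the vinyl member one of -9.7 kcal/mol; the two differ by 4.7 kcal/mol, with the methyl member the lower.

Subtracting the methyl member's reaction energy from the vinyl member's gives the energy of a formal exchange: the vinyl member's reaction forwards, the methyl member's backwards.

From electronic energy to free energy, +18.2 kcal/mol is the shift of the methyl member's reaction energy and +17.1 kcal/mol that of the vinyl member's; the difference reads +5.8 kcal/mol in electronic energy and +4.7 kcal/mol in free energy and so changes by 1.1 kcal/mol.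

For 542 counted pairs from 654 reactions of the class, the median shift of a reaction energy is 17.4 kcal/mol in size, the median change of a difference 0.5 kcal/mol; eight in ten differences change by 1.0 kcal/mol or less; for the 389 pairs that can be ranked in electronic energy, the ranking in free energy is the same in 361, reversed in none and too close to call in 28; this pair is one of the pairs counted for the class.

If a pair is a new one of this class, carry the difference in electronic energy over unchanged; eight times out of ten the difference in free energy lies within 1.0 kcal/mol of that; of the 389 ranked pairs the ranking survives in 361; for a single reaction energy the median shift is 17.4 kcal/mol: at least twice a difference's 0.5 kcal/mol; whether the harmonic treatment is right in itself, these counts do not say.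

Carried over unchanged, this pair's difference would be off by 1.1 kcal/mol, outside the 1.0 kcal/mol allowed; the ranking is the same both times: the methyl member lies lower in electronic energy and in free energy.

How often such an estimate holds was counted on some computed cases of the class; for further cases it may hold less often.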